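Take a look at the drawing a forecaster was handed, with nothing else beside it: `C[n:9]1[n:4][n:8][c:7](-c2ccc(-c3ccc(F)cc3)cc2)[n:3]1>>C[N-:9][N+:3]#[C:7]c1ccc(-c2ccc(F)cc2)cc1.[N:4]#[N:8]`. As drawn, from left to right, this step is a loss of dinitrogen from a 2,5-disubstituted tetrazole to a nitrile imine.

What do you see in the structures? The reactant has a five-membered ring made of C7, N3, N9, N4 and N8. The methyl group stands on N9 and the biaryl group stands on C7, with the fluorine on the outer ring of that biaryl. Two ring bonds break, C7-N8 and N9-N4. N4 and N8 leave as dinitrogen, while N9, N3 and C7 remain as the open chain of the product.

So what came to the forecaster's mind? The forecaster thought of a ring torn open at two of its bonds, with no nucleophile or proton to help. It reasoned that the ring would lose its stabilisation and that a bent ring would have to straighten into a linear dipole. The forecaster expected this price to fall due before the triple bond of dinitrogen was complete. The forecaster concluded that the fragmentation would therefore be sluggish. It expected the biaryl group to ease the climb only slightly because that group would conjugate with ring and dipole alike. How far along the path should the transition state lie? The forecaster reasoned that the new triple bond would repay the loss only in part, and that the transition state should therefore come late. Both breaking bonds should then be considerably stretched. The forecaster expected C7-N8 to stretch the more because it thought that bond weaker (mistakenly, since the nitrogen-nitrogen bond N9-N4 is the weaker of the two) and next to the stabilizing aryl group. The forecaster expected N9-N4 to trail a little.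

Now you can turn to the calculation, beginning with the climb. Let me fix the convention for you: barriers are counted from the reactant at its lowest located minimum; unless something else is named they are given in electronic energy, in the gas phase, at ωB97X-D/def2-TZVP//B3LYP-D3(BJ)/def2-SVP. The calculation gives a barrier in electronic energy above the reactant at its lowest located minimum at ωB97X-D/def2-TZVP//B3LYP-D3(BJ)/def2-SVP in the gas phase that comes to 52.2 kcal/mol. The blind forecast of 40.0 kcal/mol for the barrier in electronic energy above the reactant at its lowest located minimum at ωB97X-D/def2-TZVP//B3LYP-D3(BJ)/def2-SVP in the gas phase came out 12.2 kcal/mol too low. The step as a whole comes to a 28.1 kcal/mol reaction energy in electronic energy between the separate, relaxed molecules of the two sides at ωB97X-D/def2-TZVP//B3LYP-D3(BJ)/def2-SVP in the gas phase.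

What does the saddle point look like? The optimised structure has a single imaginary frequency of 408i cm-1. Take the carbon-nitrogen bond of the ring that opens: you start from C7-N8 at 1.36 Å at the reactant end of the path and arrive at C7-N8 at 1.83 Å at the transition state. The forecast of 2.02 Å for C7-N8 came out 0.19 Å too long. Then the nitrogen-nitrogen bond: you start from N9-N4 at 1.33 Å at the reactant end of the path and arrive at N9-N4 at 2.15 Å at the transition state. The forecast of 1.86 Å for N9-N4 came out 0.29 Å too short. And what moves along the mode itself? C7-N8 makes up 79% of the stretching of the two breaking bonds in the imaginary mode, and N9-N4 makes up 21% of the stretching of the two breaking bonds in the imaginary mode.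

To follow the electrons, note that bond orders are Wiberg bond orders in the IAO basis and charges are IAO charges, at B3LYP-D3(BJ)/def2-SVP. The saddle point carries a C7-N8 bond order of 0.50 at the transition state and an N9-N4 bond order of 0.33. Beside these two you find a C7-N3 bond order of 1.85 and an N4-N8 bond order of 2.52. What about charge? Compare 0.15 e on N9 at the reactant end of the path with -0.17 e on N9 at the transition state. For the nitrogen that parts from C7, compare -0.22 e on N8 at the reactant end of the path with -0.07 e on N8 at the transition state.

How far has the step come, then? C7-N8 stands at 63% of its change in bond order, and N9-N4 stands at 75% of its change in bond order. The two breaking bonds have made 69% of their change in bond order on average, with a synchronicity of 0.91 at the transition state. The blind forecast that the transition state would be late holds: this is a late transition state.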